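The groups on and next to the reacting atoms can be read straight off the drawing: `C[Si](C)(C)O[C:3]1=[CH:8][C:2](=O)[C@H:1]1C#N>>C[Si](C)(C)O/[C:3]([CH:8]=[C:2]=O)=[CH:1]\C#N`. The step drawn here, read from left to right, is an electrocyclic ring opening of a cyclobutenone to a vinylketene.

The reactant is a four-membered carbon ring holding one ketone and one ring double bond. C3 carries a trimethylsilyloxy group, attached through its oxygen, and is joined by the double bond to C8, which bears a hydrogen and nothing else outside the ring. C2 is the carbonyl carbon and stands between C8 and C1. C1 is the saturated corner of the ring: it bears a hydrogen and a cyano group, and it is bonded to both C2 and C3. With four different groups on it, C1 is a stereocentre, drawn with one definite configuration. The cyano group therefore sits on a carbon next to the carbonyl carbon, and the silyloxy group sits on the other ring neighbour of C1.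

Between the two drawings, one bond breaks: C2-C1, the ring bond between the carbonyl carbon and the carbon with the cyano group. The ring is open at that point, and the four carbons now run as a chain from C2 through C8 and C3 to C1. C2-C8 rises to a double bond. C3-C1 rises to a double bond. C8-C3 drops to a single bond. The product has no ring. Its new features are a ketene end, where C2 is double-bonded to both C8 and its oxygen, and a new alkene whose C3 bears the silyloxy group and whose C1 bears the cyano group and a hydrogen. C1 is no longer a stereocentre.

Gas phase, electronic energies, barriers from the minimum at the reactant end of the path; the geometries come from B3LYP-D3(BJ)/def2-SVP. At B3LYP-D3(BJ)/def2-SVP this step's barrier is 14.6 kcal/mol, at ωB97M-V/def2-TZVP 18.7 kcal/mol: a move by +4.1 kcal/mol. The class's own record, 95 steps computed alike: a median move of +4.1 kcal/mol, eight of ten from +2.9 kcal/mol to +5.1 kcal/mol: this step lies inside that span. A next step of this class computed alike: its barrier at B3LYP-D3(BJ)/def2-SVP plus the class's median, give or take 1.2 kcal/mol, is what to expect at ωB97M-V/def2-TZVP: it held in eight of ten or more of these steps. For this step too the sum came within the allowance: 18.7 kcal/mol, 0.0 kcal/mol from its barrier at ωB97M-V/def2-TZVP; taken as it is, the barrier at B3LYP-D3(BJ)/def2-SVP misses that at ωB97M-V/def2-TZVP by 4.1 kcal/mol; this step is one of the 95 steps counted.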